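Start with what sits on the reacting atoms, as drawn: `[CH:4]#[N+:7][NH-:6].CN(C)[CH:2]=[CH2:1]>>CN(C)[C@@H:2]1[CH:4]=[N:7][NH:6][CH2:1]1`. The step drawn here, read from left to right, is a 1,3-dipolar cycloaddition of a nitrile imine to an alkene. The nitrile imine is a chain of three heavy atoms, C4, N7 and N6, and it carries nothing but hydrogen on that chain: C4 bears one hydrogen, N6 bears one hydrogen, and N7 in the middle bears none. Its formal charges are drawn as plus on N7 and minus on N6, and C4 is joined to N7 by a triple bond. The alkene has two carbons, joined by the double bond C2-C1. C2 bears one hydrogen and a dimethylamino group, whose nitrogen is attached straight to C2 and holds two methyl groups. C1 is the open end of the alkene, a methylene end with two hydrogens. The one substituent in the step beyond hydrogen therefore stands on C2.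

Two bonds form between the molecules. C4-C2 is a new bond that joins the carbon end of the nitrile imine to the carbon bearing the dimethylamino group. N6-C1 is a new bond that joins the nitrogen end of the nitrile imine to the methylene end of the alkene. Within the nitrile imine, C4-N7 drops to a double bond, and within the alkene, C2-C1 drops to a single bond. N7-N6 is drawn as a single bond on both sides of the arrow. New in the product is a five-membered ring of C1, C2, C4, N7 and N6, with the formal charges gone. C2 now bears C4, the dimethylamino group and one hydrogen, and is drawn as a stereocentre, while N6 bears C1 and keeps its hydrogen.

Geometries from B3LYP-D3(BJ)/def2-SVP; on them electronic energies in the gas phase, barriers from the separated molecules. This step's barrier is 13.8 kcal/mol at M06-2X/def2-TZVP and 12.7 kcal/mol at ωB97M-V/def2-TZVP: it moves by -1.1 kcal/mol. The 173 steps of its class computed alike show -1.2 kcal/mol in the median for that change, eight of ten between -1.7 kcal/mol and -0.7 kcal/mol: this step lies inside that span. Add the class's median to a barrier at M06-2X/def2-TZVP: in eight of ten or more of these steps the sum lay within 0.5 kcal/mol of the barrier at ωB97M-V/def2-TZVP; on a next step of the class allow for as much. For this step the sum is 12.6 kcal/mol and the barrier at ωB97M-V/def2-TZVP 12.7 kcal/mol: 0.1 kcal/mol apart, within the allowance.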